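`C1CC1[N+:8](=[CH2:1])[O-:6].FC(F)(F)C[C:2]#[CH:7]>>FC(F)(F)C[C:2]1=[CH:7][CH2:1][N:8](C2CC2)[O:6]1`

`C1CC1[N+:8](=[CH2:1])[O-:6].FC[C:2]#[CH:7]>>FC[C:2]1=[CH:7][CH2:1][N:8](C2CC2)[O:6]1`

The two reactions drawn here belong to one class: read from left to right, each is a 1,3-dipolar cycloaddition of a nitrone to an alkyne.

Both reactions start from one and the same nitrone. Its nitrogen N8 carries a cyclopropyl ring and a positive formal charge, a double bond joins N8 to the methylene carbon C1, and the oxygen O6 on N8 carries a negative formal charge. The partner in both is a terminal alkyne: C7 bears the hydrogen, and C2 bears a methylene carbon. Two new bonds form, C1-C7 and O6-C2, and no bond is drawn as breaking. C1-N8 drops to a single bond, and the triple bond C7-C2 becomes a double bond. The one change lies on the methylene carbon of the alkyne: the trifluoromethyl member has a trifluoromethyl group there, the fluoro member a single fluorine atom. That methylene carbon is bonded to C2, an atom that gains a bond, so the changed group sits on neither C2 nor C7 but one atom further off. Each product is a neutral five-membered ring of O6, C2, C7, C1 and N8, with the cyclopropyl ring on N8 and the substituted methylene carbon on C2.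

The zero of both barriers is the separated molecules; at 1.0 kcal/mol or less a gap counts as too close to call; no structure is optimised anew for the other kind of energy: geometries and harmonic frequencies are those of B3LYP-D3(BJ)/def2-SVP; all barriers here come from one level, B3LYP-D3(BJ)/def2-SVP, in the gas phase; the free energies are for 298.15 K, each molecule taken as an ideal gas at 1 atm; at the saddle point the two molecules move as one: of two molecules' translation and rotation only one molecule's is left, and the free energy counts that loss where the electronic energy does not.

The trifluoromethyl member comes to a barrier of 6.7 kcal/mol in electronic energy, the fluoro member to one of 5.4 kcal/mol; the gap is 1.3 kcal/mol, and the lower barrier is the fluoro member's.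

For the trifluoromethyl member the barrier in free energy is 19.7 kcal/mol, for the fluoro member it is 18.6 kcal/mol; the fluoro member's is the lower by 1.1 kcal/mol.

From electronic energy to free energy the trifluoromethyl member's barrier moves by +13.0 kcal/mol and the fluoro member's by +13.2 kcal/mol; the fluoro member's barrier less the trifluoromethyl member's makes a gap of -1.3 kcal/mol before the change and of -1.1 kcal/mol after, a move of 0.2 kcal/mol.

Among 264 counted pairs that 272 reactions of the class form, a barrier's move has a median size of 13.4 kcal/mol, a gap's move one of 0.5 kcal/mol, and eight of ten gaps move by no more than 0.9 kcal/mol; among the 181 pairs with a called gap in electronic energy the order is the same in free energy for 162, the other way round for none and too close to call for 19; the count holds this pair too.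

With a further pair of the class in view, the estimate of the gap in free energy is the gap in electronic energy, to within 0.9 kcal/mol in eight cases of ten; against a gap's 0.5 kcal/mol, a barrier's own median move is 13.4 kcal/mol: twice as much or more; the 0.9 kcal/mol comes from the spread of the gaps' moves and holds nothing of the error of the harmonic treatment.

Here the gap moves by 0.2 kcal/mol and so lies within the 0.9 kcal/mol that eight of ten keep; the fluoro member has the lower barrier in electronic energy and in free energy alike: the order holds.

How often such an estimate holds was counted on some computed cases of the class; for further cases it may hold less often.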